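What has to be known at the start? The frontier orbitals of the two molecules in the step `C=C/[CH:4]=[N+:7](/C)[CH2-:2].COC[N:5]=[CH2:6]>>C=C[C@H:4]1[N:7](C)[CH2:2][CH2:6][N:5]1COC`. Partner A is `C=C/[CH:4]=[N+:7](\[CH2-:2])C`, which bears C2, C4 and N7, and partner B is `[CH2:6]=[N:5]COC`, which bears N5 and C6. The orbitals of partner A are the HOMO of partner A at -4.2 eV at B3LYP-D3(BJ)/def2-SVP and the LUMO of partner A at -0.9 eV at B3LYP-D3(BJ)/def2-SVP. Those of partner B are the HOMO of partner B at -6.9 eV at B3LYP-D3(BJ)/def2-SVP and the LUMO of partner B at -0.6 eV at B3LYP-D3(BJ)/def2-SVP. Which pairing of an occupied with an empty orbital has the narrower gap? The gap from the HOMO of partner A to the LUMO of partner B at B3LYP-D3(BJ)/def2-SVP, 3.6 eV, is smaller than the gap from the HOMO of partner B to the LUMO of partner A at B3LYP-D3(BJ)/def2-SVP, 6.0 eV. Whether charge really moves in that direction is a question for the transition state, and the structures must be read before it can be asked.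

In partner A, C4 carries a vinyl group and is double-bonded to N7. N7 bears a methyl group and a formal positive charge, and it is joined to C2, the negatively charged methylene carbon. In partner B, N5 carries the methoxymethyl group and is double-bonded to the methylene carbon C6. In the product, C4, N5, C6, C2 and N7 make up a five-membered ring. The new bonds are C4-N5 and C2-C6, while C4-N7 and N5-C6 each drop to a single bond. The step drawn here, read from left to right, is a 1,3-dipolar cycloaddition of an azomethine ylide to an imine. Does the path stop at an intermediate, and do the two new bonds grow in step?

The path runs in one stage, through a saddle point with a single imaginary frequency of 275i cm-1. The transition state is endo: the methoxymethyl group on N5 points to the side of N7. How long are the forming bonds there? The optimised structure has C4-N5 at 2.51 Å and C2-C6 at 2.09 Å at the transition state. At the other end of the path stand C4-N5 measuring 1.45 Å at the product end of the path and C2-C6 measuring 1.53 Å.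

What do the bond orders say about these two bonds? Here bond orders are Wiberg bond orders in the IAO basis and charges are IAO charges, at B3LYP-D3(BJ)/def2-SVP. The saddle point has C4-N5 with a bond order of 0.20 at the transition state and C2-C6 with a bond order of 0.46. Which of the two has come further? C4-N5 has covered 18% of the way to its product bond order, and C2-C6 has covered 42% of the way to its product bond order. As for the sequence, along the path C4-N5 lags behind C2-C6. What of the bonds in the two partners? Here the calculation shows C4-N7 with a bond order of 1.37 at the transition state, N5-C6 with a bond order of 1.52 and N7-C2 with a bond order of 1.20. Where does that place the saddle point on the path? On average the two forming bonds stand at 30% of their change in bond order, and the transition state is early.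

Now the open question about charge: did it move in the direction of the narrower gap? Partner A has given up 0.26 e of charge at the transition state, and partner B has taken up 0.26 e of charge at the transition state.

The energies remain, and unless something else is named, barriers are counted from the separated molecules and given in electronic energy with zero-point energy, in the gas phase, at ωB97M-V/def2-TZVP//B3LYP-D3(BJ)/def2-SVP. What does it cost to bend each partner into shape? The electronic distortion energy of partner A at B3LYP-D3(BJ)/def2-SVP in the gas phase, 9.7 kcal/mol, and that of partner B, 10.1 kcal/mol, are about the same. What do the bent partners gain from each other? Between them the calculation finds an electronic interaction energy of -24.7 kcal/mol between the two distorted partners at the transition state at B3LYP-D3(BJ)/def2-SVP in the gas phase.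

How high, then, is the climb? From the separated molecules the calculation arrives at a barrier that comes to 0.2 kcal/mol above the separated molecules, in electronic energy with zero-point energy at ωB97M-V/def2-TZVP//B3LYP-D3(BJ)/def2-SVP in the gas phase. A second reference point gives a barrier that comes to 5.0 kcal/mol above the complex of the two partners, in electronic energy with zero-point energy at ωB97M-V/def2-TZVP//B3LYP-D3(BJ)/def2-SVP in the gas phase. And where does the step end? The two sides are separated by a -57.8 kcal/mol reaction energy between the separate, relaxed molecules of the two sides, in electronic energy with zero-point energy at ωB97M-V/def2-TZVP//B3LYP-D3(BJ)/def2-SVP in the gas phase.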